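`COC(=O)[c:8]1[n:10][cH:7][cH:9][n:5][n:11]1.C[C:1](C=O)=[CH2:3]`

Notes to self on this step, starting from the drawn structures. In the six-membered ring, C8 carries the ester group and sits between N10 and N11. C9 carries only a hydrogen and sits between C7 and N5. On the other partner, C1 carries a methyl group and the aldehyde group, while C3 is a bare methylene end. The reaction as drawn:

`COC(=O)[c:8]1[n:10][cH:7][cH:9][n:5][n:11]1.C[C:1](C=O)=[CH2:3]>>COC(=O)[C@:8]12[N:10]=[CH:7][C@H:9]([N:5]=[N:11]1)[C@:1](C)(C=O)[CH2:3]2`

The step drawn here, read from left to right, is a Diels-Alder reaction of an azine with an alkene.

Two bonds form, C8-C3 and C9-C1, and C3-C1 drops to a single bond. In the drawn adduct C8 and C9 are bridgeheads, linked through N11-N5, through N10-C7 and through C3-C1.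

Now the forecaster's reasoning from these structures. The forecaster reasoned that both partners were electron-poor and that the match would be mediocre. It expected the groups on C1 and C8 to add to the barrier. It also thought that the ring would have to give up part of its special stability. The forecaster judged C8 to be the most electrophilic ring carbon, and it pictured the open C3 end pushing electron density toward C8. C8-C3 should therefore change before C9-C1, which was expected to close later between what the forecaster mistook for two substituted carbons, though C9 carries only a hydrogen. The forecaster concluded that the step would still run in one stage with no intermediate. The forecaster argued that heavy deformation of the ring and a modest energy release would make the transition state central.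

The charges are IAO charges and the bond orders are of Wiberg's kind, in the IAO basis. What follows is electronic energy at B3LYP-D3(BJ)/def2-SVP in the gas phase wherever nothing else is named, with each barrier counted from the complex of the two partners.

Watch C8-C3 and C9-C1 along the path. 5% into the stretch of the path in which the bonds change, the electronic energy at B3LYP-D3(BJ)/def2-SVP in the gas phase stands at 10.6 kcal/mol above the complex of the two partners; C8-C3 is 2.54 Å long (bond order 0.07), C9-C1 is 2.69 Å long (0.04).

C8-C3 and C9-C1 at the top of the climb: 53% into that stretch the energy stands at 23.7 kcal/mol; C8-C3 is 2.03 Å long (bond order 0.46), C9-C1 is 2.20 Å long (0.35).

As for the height of that climb, the calculation gives a barrier in electronic energy above the complex of the two partners at ωB97M-V/def2-TZVP//B3LYP-D3(BJ)/def2-SVP in the gas phase that comes to 24.5 kcal/mol. Next to it stands a barrier in electronic energy above the complex of the two partners at B3LYP-D3(BJ)/def2-SVP in the gas phase that comes to 23.7 kcal/mol. The blind forecast of 25.0 kcal/mol for the barrier in electronic energy above the complex of the two partners at B3LYP-D3(BJ)/def2-SVP in the gas phase was 1.3 kcal/mol too high, which counts as a hit.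

Where does the transition state lie? The blind forecast that the transition state would be central holds: judged by how far the bond changes have come at the transition state, 43% on average (under 40% early, over 60% late), the transition state is central; the per cent of the stretch says where it lies on the way, which is another measure.

Do the two bonds change together or one after the other? The blind forecast that C8-C3 would change before C9-C1 along the path has the numbers leaning in its favour: they put C8-C3 ahead, though not by enough on every measure for a firm call.

How many stages does the path have? The forecast that the path would run in one stage holds: the path has a single stage.

At 53% of the stretch of the path in which the bonds change the path is not yet at its end: the energy there lies 26.0 kcal/mol above the minimum at the product end of the path. The step has a -2.3 kcal/mol reaction energy in electronic energy between the minima at the two ends of the path at B3LYP-D3(BJ)/def2-SVP in the gas phase. For steps of this kind the more reliable ωB97M-V/def2-TZVP puts the reaction energy about 6 kcal/mol lower than B3LYP-D3(BJ)/def2-SVP does, which would make it about -8 kcal/mol for this step.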